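`CO[C:9](=O)[CH-:5]S(C)(=O)=O.CO[C:6](=O)[CH:8]=[CH2:2]`

Let us start with what stands on the board. C5 bears a formal negative charge and one hydrogen, and it sits between a methylsulfonyl group and a methyl ester whose carbonyl carbon is C9. In the other molecule, C2 is a methylene end, double-bonded to C8, and C8 is attached to C6, the carbonyl carbon of a second methyl ester. We write the step as `CO[C:9](=O)[CH-:5]S(C)(=O)=O.CO[C:6](=O)[CH:8]=[CH2:2]>>CO[C:9](=O)[C@H:5](S(C)(=O)=O)[CH2:2]/[CH:8]=[C:6](/[O-])OC`. The step drawn here, read from left to right, is a conjugate addition to an unsaturated carbonyl compound. We draw one new bond, C5-C2. C2-C8 drops to a single bond, C8-C6 rises to a double bond, the carbonyl bond at C6 drops to a single bond, and the negative charge now stands on the oxygen at C6.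

What would one expect from these structures? The forecaster reasoned that the two groups on C5 would spread the charge and temper the carbanion. It reasoned that C5 would lose part of that delocalization in bonding, and that this should raise the energy of the transition state. The forecaster judged that the acrylate should accept readily at C2, and that the approach to that unsubstituted carbon should be easy. It assumed that the medium would favour neither side strongly. For the reaction energy, the forecaster argued that a new sigma bond in place of a pi bond should release energy. It expected a cost as well, since the charge would move from a doubly stabilized position at C5 to a singly stabilized one on C8 and the oxygen at C6. It concluded that the net change should be a release of energy.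

To put a number on the climb we need a convention: unless something else is named, an energy here is an electronic energy at ωB97M-V/def2-TZVP on geometries from B3LYP-D3(BJ)/ma-def2-SVP (with p functions on hydrogen) in a conductor-like polarizable continuum model of dimethyl sulfoxide, and a barrier is counted from the separated molecules; the geometries were optimised in that medium too. The calculation finds a barrier in electronic energy above the separated molecules at ωB97M-V/def2-TZVP//B3LYP-D3(BJ)/ma-def2-SVP (with p functions on hydrogen) in a conductor-like polarizable continuum model of dimethyl sulfoxide that comes to 9.2 kcal/mol. The blind forecast of 12.0 kcal/mol for the barrier in electronic energy above the separated molecules at ωB97M-V/def2-TZVP//B3LYP-D3(BJ)/ma-def2-SVP (with p functions on hydrogen) in a conductor-like polarizable continuum model of dimethyl sulfoxide was 2.8 kcal/mol too high.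

Now we walk through the kinds of energy. Zero-point energy comes next, and with it we have a barrier in electronic energy with zero-point energy above the separated molecules at ωB97M-V/def2-TZVP//B3LYP-D3(BJ)/ma-def2-SVP (with p functions on hydrogen) in a conductor-like polarizable continuum model of dimethyl sulfoxide that comes to 10.6 kcal/mol. The enthalpy of activation is the enthalpy of the saddle point minus that of the separated molecules, with zero-point energy and thermal energy counted in. For that quantity we write down a barrier in enthalpy above the separated molecules at ωB97M-V/def2-TZVP//B3LYP-D3(BJ)/ma-def2-SVP (with p functions on hydrogen) in a conductor-like polarizable continuum model of dimethyl sulfoxide that comes to 10.2 kcal/mol. Free energy is the next kind, and here the board gets a barrier in free energy (harmonic, 1 atm) above the separated molecules at ωB97M-V/def2-TZVP//B3LYP-D3(BJ)/ma-def2-SVP (with p functions on hydrogen) in a conductor-like polarizable continuum model of dimethyl sulfoxide that comes to 23.4 kcal/mol. The low modes get their own treatment in a barrier in free energy (low modes after Grimme, 1 atm) above the separated molecules at ωB97M-V/def2-TZVP//B3LYP-D3(BJ)/ma-def2-SVP (with p functions on hydrogen) in a conductor-like polarizable continuum model of dimethyl sulfoxide that comes to 24.4 kcal/mol. Moving the standard state, we come to a barrier in free energy (harmonic, 1 M) above the separated molecules at ωB97M-V/def2-TZVP//B3LYP-D3(BJ)/ma-def2-SVP (with p functions on hydrogen) in a conductor-like polarizable continuum model of dimethyl sulfoxide that comes to 21.5 kcal/mol. The same move on the other treatment of low modes brings us to a barrier in free energy (low modes after Grimme, 1 M) above the separated molecules at ωB97M-V/def2-TZVP//B3LYP-D3(BJ)/ma-def2-SVP (with p functions on hydrogen) in a conductor-like polarizable continuum model of dimethyl sulfoxide that comes to 22.5 kcal/mol.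

Now we step through the levels of theory, and on the geometries optimised at B3LYP-D3(BJ)/ma-def2-SVP (with p functions on hydrogen), the saddle point's and those of the minima on both sides, the barrier in electronic energy above the separated molecules in a conductor-like polarizable continuum model of dimethyl sulfoxide comes to 3.9 kcal/mol at B3LYP-D3(BJ)/ma-def2-SVP (with p functions on hydrogen), 6.4 kcal/mol at B3LYP-D3(BJ)/def2-TZVP, 5.0 kcal/mol at PBE0-D3(BJ)/def2-TZVP, 9.4 kcal/mol at ωB97X-D/def2-TZVP and 9.2 kcal/mol at ωB97M-V/def2-TZVP.

Last come the media. Going from the gas phase to a conductor-like polarizable continuum model of dichloromethane at B3LYP-D3(BJ)/ma-def2-SVP (with p functions on hydrogen), both on the geometries optimised in a conductor-like polarizable continuum model of dimethyl sulfoxide, in electronic energy, raises the barrier, counted from the separated molecules, by 8.6 kcal/mol. Alongside it, going from the gas phase to a conductor-like polarizable continuum model of dimethyl sulfoxide at B3LYP-D3(BJ)/ma-def2-SVP (with p functions on hydrogen), both on the geometries optimised in a conductor-like polarizable continuum model of dimethyl sulfoxide, in electronic energy, raises the barrier, counted from the separated molecules, by 9.6 kcal/mol. And going from the gas phase to a conductor-like polarizable continuum model of water at B3LYP-D3(BJ)/ma-def2-SVP (with p functions on hydrogen), both on the geometries optimised in a conductor-like polarizable continuum model of dimethyl sulfoxide, in electronic energy, raises the barrier, counted from the separated molecules, by 9.7 kcal/mol.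

Where does the step lead? The step ends with a reaction energy of -2.9 kcal/mol in electronic energy between the minima at the two ends of the path at ωB97M-V/def2-TZVP//B3LYP-D3(BJ)/ma-def2-SVP (with p functions on hydrogen) in a conductor-like polarizable continuum model of dimethyl sulfoxide. The path also has a reaction energy of -2.5 kcal/mol in electronic energy between the minima at the two ends of the path at B3LYP-D3(BJ)/ma-def2-SVP (with p functions on hydrogen) in a conductor-like polarizable continuum model of dimethyl sulfoxide. The two sides have a reaction energy of -5.9 kcal/mol in electronic energy between the separate, relaxed molecules of the two sides at ωB97M-V/def2-TZVP//B3LYP-D3(BJ)/ma-def2-SVP (with p functions on hydrogen) in a conductor-like polarizable continuum model of dimethyl sulfoxide. The blind forecast of -8.0 kcal/mol for the reaction energy in electronic energy between the separate, relaxed molecules of the two sides at ωB97M-V/def2-TZVP//B3LYP-D3(BJ)/ma-def2-SVP (with p functions on hydrogen) in a conductor-like polarizable continuum model of dimethyl sulfoxide was 2.1 kcal/mol too low.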